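How far apart do the two computed barriers of this step lie, and what do I allow for on a next step of its kind?

Start with the groups around the reacting atoms, as drawn: `C[Se@:3](=[O:6])[C:1](C)(C)[CH2:9]c1cccnc1>>C[Se:3][OH:6].C[C:1](C)=[CH:9]c1cccnc1`. The step drawn here, read from left to right, is a selenoxide syn elimination.

The left side holds one molecule, `C[Se@:3](=[O:6])[C:1](C)(C)[CH2:9]c1cccnc1`. Its selenium atom, Se3, is drawn as a stereocentre and carries a methyl group, the doubly bonded oxygen O6 and the carbon C1. Besides Se3, C1 bears two methyl groups and C9. C9 is a methylene carbon with H9, a second hydrogen and a pyridine ring, joined through a ring carbon two bonds from the ring nitrogen.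

Two bonds break and one forms: H9-C9 breaks, C1-Se3 breaks, and H9-O6 forms. C9-C1 rises to a double bond, and Se3-O6 drops to a single bond. In `C[Se:3][OH:6]`, Se3 now bears the methyl group and O6, and O6 bears the former H9. In `C[C:1](C)=[CH:9]c1cccnc1`, C1 bears two methyl groups and a double bond to C9, and C9 bears one hydrogen and the pyridine ring.

Geometries from B3LYP-D3(BJ)/def2-SVP; on them electronic energies in the gas phase, barriers from the reactant at its lowest located minimum. This step's barrier reads 15.2 kcal/mol at B3LYP/def2-SVP and 16.8 kcal/mol at B3LYP-D3(BJ)/def2-SVP, a move by +1.6 kcal/mol. In its class 151 steps are computed alike, median move +0.8 kcal/mol; eight of ten moves range from +0.1 kcal/mol to +1.9 kcal/mol: this step lies inside that span. The class moves by +0.8 kcal/mol in the median, by less than its allowance; on a single step the median may help or not; for a next step computed alike, put the B3LYP-D3(BJ)/def2-SVP barrier at the B3LYP/def2-SVP barrier plus the class's median, allowance 1.1 kcal/mol: eight of ten or more of the steps counted came within the allowance. If nothing is added, this step's barrier at B3LYP/def2-SVP is 1.6 kcal/mol off the one at B3LYP-D3(BJ)/def2-SVP; adding the median gives 16.0 kcal/mol and leaves 0.8 kcal/mol: within the allowance. This step is itself among the 151 steps counted. With the geometries unchanged, a better level, ωB97M-V/def2-TZVP, gives this step a barrier of 26.0 kcal/mol.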